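The two starting molecules are `[CH:1]#[N+:7][NH-:4]` and `CC(C)(C)[CH:9]=[CH2:2]`. In the first, three atoms stand in a row: C1 with one hydrogen, N7 in the middle with a formal positive charge, and N4 with one hydrogen and a formal negative charge. In the second, the double bond joins C9, which bears the tert-butyl group and one hydrogen, to C2, a plain methylene end.

Which ways can these two join? The ends of the three-atom chain, C1 and N4, each take one carbon of the double bond, and a ring of five atoms results. On the substituted carbon at nitrogen path, C1-C2 forms and N4-C9 forms, which gives `CC(C)(C)[C@H:9]1[CH2:2][CH:1]=[N:7][NH:4]1`. On the substituted carbon at carbon path, C1-C9 forms and N4-C2 forms, which gives `CC(C)(C)[C@H:9]1[CH:1]=[N:7][NH:4][CH2:2]1`. In either product the tert-butyl group remains on C9; what differs is the ring neighbour that C9 acquires.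

What would one expect from the structures alone? The forecaster reasoned that the filled orbital of the three-atom partner would interact mainly with the empty orbital of the alkene. It thought that the filled orbital would be largest at C1, and that the empty one would be largest at C2 since the alkyl group should push it toward the unsubstituted end; this last premise is probably mistaken, as an alkyl group usually pushes the alkene's filled orbital that way, not its empty one. On that premise, pairing these lobes should join C1 to C2 and leave N4 for C9. The forecaster argued that the size of the tert-butyl group would point the same way, since the carbon-carbon bond should be the tighter one at the transition state and C9 would sit more comfortably at the looser bond to nitrogen. The forecaster expected that the substituted carbon at nitrogen path would have the lower barrier, with a gap typical of such choices and reinforced by the large group.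

For all energies that follow, barriers are counted from the separated molecules; unless something else is named they are given in electronic energy, in the gas phase, at ωB97M-V/def2-TZVP//B3LYP-D3(BJ)/def2-SVP. As to the choice between the two paths, the blind forecast that the substituted carbon at nitrogen path would have the lower barrier holds: the barrier in electronic energy above the separated molecules at ωB97M-V/def2-TZVP//B3LYP-D3(BJ)/def2-SVP in the gas phase on the substituted carbon at nitrogen path, 7.8 kcal/mol, is lower than that on the substituted carbon at carbon path, 9.2 kcal/mol. The blind forecast of 3.0 kcal/mol for the gap by which the substituted carbon at nitrogen path would lie below the other, both barriers taken in electronic energy above the separated molecules at ωB97M-V/def2-TZVP//B3LYP-D3(BJ)/def2-SVP in the gas phase, came out 1.6 kcal/mol too large, which counts as a hit.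

How do the two barriers stand against each other from the common zero? In the calculation, the barrier in electronic energy above the separated molecules at ωB97M-V/def2-TZVP//B3LYP-D3(BJ)/def2-SVP in the gas phase of the substituted carbon at nitrogen path lies 1.4 kcal/mol below that of the substituted carbon at carbon path. As the verdict between them, the substituted carbon at nitrogen path is favoured over the substituted carbon at carbon path, of the paths computed.

How far have the new bonds come at each saddle point? A word on the measure: the bond orders are of Wiberg's kind, in the IAO basis, at B3LYP-D3(BJ)/def2-SVP. For the one path, C1-C2 has made 26% of its change in bond order at the transition state of the substituted carbon at nitrogen path, and N4-C9 has made 20% of its change in bond order. For the other path, C1-C9 has made 26% of its change in bond order at the transition state of the substituted carbon at carbon path, and N4-C2 has made 23% of its change in bond order; there, C1-C9 and N4-C2 are about equally far along at the transition state of the substituted carbon at carbon path.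

Where along the way do the saddle points lie? By these shares, the transition state is early in both paths. Set side by side, the mean share of their change in bond order that the two forming bonds have made at the transition state of the substituted carbon at carbon path, 25%, and that at the transition state of the substituted carbon at nitrogen path, 23%, are about the same.

How evenly do all the changing bonds move? On that measure, the synchronicity at the transition state of the substituted carbon at carbon path, 0.94, is larger than that at the transition state of the substituted carbon at nitrogen path, 0.85.

What of the products? The optimised structures show that the reaction energy in electronic energy between the separate, relaxed molecules of the two sides at ωB97M-V/def2-TZVP//B3LYP-D3(BJ)/def2-SVP in the gas phase on the substituted carbon at carbon path, -67.1 kcal/mol, is higher than that on the substituted carbon at nitrogen path, -69.3 kcal/mol.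

Finally, the barriers at the level of the geometries themselves: the barrier in electronic energy above the separated molecules at B3LYP-D3(BJ)/def2-SVP in the gas phase on the substituted carbon at nitrogen path, 4.2 kcal/mol, is lower than that on the substituted carbon at carbon path, 6.0 kcal/mol.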